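A: Faced with `N(C(c1cnn2c1n[c:6](cc2C)[CH3:8])=O)c1ccccc1.c1ccc2C(=O)[N:1]([O:2])C(=O)c2c1>>c1cccc(NC(=O)c2c3n[c:6](cc(C)n3nc2)[CH2:8])c1.c1ccc2c(c1)C(=O)[N:1]([OH:2])C2=O`, the forecaster reasoned that the radical oxygen O2 should take H8 from the methyl carbon C8.

B: The drawing shows a hydrogen atom transfer to the phthalimide N-oxyl radical. The forecaster was shown the structures, the changing bonds, the method and what was asked, and no number. What did it make of the radical left at C8?

A: It reasoned that the spin would spread into the fused ring, much as in a benzylic radical. It argued that this electron-poor ring would offer somewhat less stabilisation than an electron-rich arene. It judged the less hydridic carbon-hydrogen bond a mild penalty for an electrophilic oxyl radical.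

B: And the bond made on the oxygen side?

A: The forecaster judged the new oxygen-hydrogen bond to be of moderate strength, close to a benzylic carbon-hydrogen bond and perhaps a little weaker. It concluded that the step should be about thermoneutral or slightly uphill.

B: What did that mean for the hydrogen in transfer?

A: The forecaster expected a transition state near the centre, shifted slightly toward the product side. It expected H8 to lie nearly on the line between C8 and O2. It reasoned that H8-O2 should be a little shorter than C8-H8, given the intrinsically shorter oxygen-hydrogen bond.

B: And the height of the barrier?

A: The forecaster pictured the partners held by stacking of their flat ring systems and possibly by contacts to the amide group. It expected part of that attraction to be given up for the transfer geometry. It reasoned that lost zero-point energy in the stretching mode should lower the electronic climb, and that a tighter transition state should add a small entropic cost.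

B: Now the calculation.

A: Coordinates and energies rest on OrbMol v2, which is a neural network potential. The potential was trained to match ωB97M-V with def2-TZVPD. Electronic energies were corrected by a small network trained on similar steps at the potential's target DFT level. Values are gas-phase free energy (low modes after Grimme, at 298 K and 1 atm), measured from the partners' complex. This step carries a reaction energy that comes to 13.7 kcal/mol between the two end minima, with the products together as one complex. At this level and between these minima, the step lies further uphill than the forecaster's guess of about thermoneutral or slightly uphill. For the height, the calculation gives an activation barrier of 22.2 kcal/mol. The blind forecast of 15.5 kcal/mol for the barrier ended up 6.7 kcal/mol too low. The barrier counts from a single conformer and arrangement of the partners, and a lower one is not ruled out.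

B: What of the two bonds next to the transfer?

A: The carbon side has a C8-C6 distance of 1.50 Å at the reactant end of the path, C8-C6 measuring 1.44 Å at the transition state and C8-C6 measuring 1.41 Å in the path's last minimum. On the oxyl side stand N1-O2 measuring 1.25 Å at the path's reactant end, N1-O2 measuring 1.32 Å in the transition state and N1-O2 measuring 1.36 Å in the path's last minimum.

B: How long is the bond that breaks?

A: The optimised structures have C8-H8 of length 1.09 Å in the path's first minimum, then C8-H8 measuring 1.36 Å in the transition structure. The guess of 1.30 Å for C8-H8 ended up 0.06 Å too short.

B: Now the forming bond.

A: The structures show H8-O2 measuring 0.97 Å in the path's last minimum and H8-O2 measuring 1.17 Å at the saddle point. The forecast of 1.21 Å for H8-O2 proved 0.04 Å too long. The correction enters the electronic energy only, and the thermal terms are the potential's own.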